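Exam question: in `C[C:1](=O)[O:6][C:2](C(N)=O)=[CH2:4]>>C[C:1](=O)[CH2:4][C:2](C(N)=O)=[O:6]`, with C4-C1 to be made and C1-O6 to be broken, how high is the barrier of this step, and what does that say for a next step of its kind? The class of this step gathers steps that start from one molecule, drawn from a public data set and recomputed alike, in each of which, as here, a carbon-carbon bond forms, a carbon-oxygen bond breaks, a carbon-oxygen single bond becomes a double bond and a carbon-carbon double bond becomes a single bond. For the class it counts which bonds change and which of them share an atom, nothing else in the molecule; no member has more than 10 non-hydrogen atoms. The reactant `[CH2:4]=[C:2]([O:6][C:1](C)=O)C(N)=O` is one open-chain molecule. C2 is the inner carbon of a terminal alkene: it carries a double bond to the methylene carbon C4, a single bond to O6 and a single bond to the carbon of a primary amide group. O6 links C2 to C1, and C1 is the carbonyl carbon of an acetyl group, bearing a methyl group and a doubly bonded oxygen. C4 carries two hydrogens and has no bond to C1 in the reactant. In this step C4-C1 forms, C1-O6 breaks, C2-O6 rises to a double bond and C4-C2 drops to a single bond. At the saddle point the reacting atoms C1, O6, C2 and C4 form a ring of four atoms. In the product `C[C:1](=O)[CH2:4][C:2](=[O:6])C(N)=O` the methylene carbon C4 stands between two ketone carbons: C1 bears the methyl group, and C2 bears O6 as its carbonyl oxygen and the amide group. Counted from the minimum at the reactant end of the path: electronic energies, gas phase, geometries from B3LYP-D3(BJ)/def2-SVP throughout. The barrier of this step: 43.5 kcal/mol at B3LYP-D3(BJ)/def2-SVP; 45.7 kcal/mol at ωB97M-V/def2-TZVP; the move, +2.2 kcal/mol. The class's own record, 82 steps computed alike: a median move of +1.4 kcal/mol, eight of ten from -0.2 kcal/mol to +2.8 kcal/mol: this step lies inside that span. The class's median move, +1.4 kcal/mol, is smaller than the allowance, so it is the allowance that counts; for a next step of this class computed alike, add the class's median to its barrier at B3LYP-D3(BJ)/def2-SVP and allow 1.6 kcal/mol either way for the barrier at ωB97M-V/def2-TZVP: in the class itself that held for eight of ten or more of the steps. On this step itself the barrier at B3LYP-D3(BJ)/def2-SVP lies 2.2 kcal/mol from the one at ωB97M-V/def2-TZVP; the median added brings it to 44.9 kcal/mol, 0.8 kcal/mol away: within the allowance. This step is itself among the 82 steps counted.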